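What can be read off the drawn reactant `N[O:8]/[CH:1]=[C:5](/O)[CH:4]=O`? C1 is an alkene carbon that bears one hydrogen and the oxygen O8, and O8 in turn carries an amino group. C1 is double-bonded to C5. C5 bears a hydroxyl group and the aldehyde carbon C4, which has its own carbonyl oxygen and a hydrogen.

Which bonds have to change to reach `O[C:5]#[CH:1]` and `N[O:8][CH:4]=O`? C4-O8 forms. C5-C4 breaks, and C1-O8 breaks. The amino group stays on O8 and the hydroxyl group stays on C5. The reacting atoms O8, C1, C5 and C4 make up a ring of four atoms at the transition state, and the one molecule gives two products.

What would one expect from the structures alone? The forecaster reasoned that a four-membered ring at the saddle point would be costly. It reasoned further that the reactant's conjugation would be given up in the alkyne product. The forecaster thought that the aldehyde carbon C4 would attract O8, but it judged that this help would count for little against the cost of the ring. For the geometry, the forecaster expected C1-O8 to be stretched well beyond its length in the reactant, since C1 should be building a triple bond to C5. It expected the C4-O8 contact to be the tighter of the two, because bonding should begin most easily at a carbonyl carbon. The forecaster concluded that C1-O8 would have made the greater share of its change.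

How long are the three bonds at the saddle point? The calculation gives C4-O8 at 1.58 Å and C5-C4 at 1.71 Å and C1-O8 at 2.05 Å at the transition state. For the new bond, the forecast of 1.80 Å for C4-O8 came out 0.22 Å too long. For the bond from the alkene carbon to oxygen, the forecast of 1.95 Å for C1-O8 came out 0.10 Å too short, which counts as a hit.

How far has each bond come? A convention is needed here: by bond order is meant the Wiberg bond order in the IAO basis, by charge the IAO charge, at B3LYP-D3(BJ)/def2-SVP on the data set's geometries. On the two bonds to oxygen: C4-O8 has made 62% of its change in bond order at the transition state, and C1-O8 has made 71% of its change in bond order. On the carbon-carbon bond: C5-C4 has made 42% of its change in bond order. The calculation finds that at the transition state, C4-O8 is further along than C5-C4, and that at the transition state, C5-C4 is less advanced than C1-O8. On the two oxygen bonds against each other: the blind forecast that C1-O8 would be further along than C4-O8 at the transition state has the numbers leaning in its favour: the bond orders put C1-O8 ahead, though it does not lead by enough on every measure for a firm call.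

What has become of the double bond between C5 and C1? The calculation gives a C5-C1 bond order of 2.04 at the transition state.

Which side does the saddle point look like? On average, the three forming and breaking bonds have made 58% of their change in bond order on average, and the transition state is central. The calculation also gives a synchronicity of 0.86 at the transition state.

Where does the charge sit in the four-membered ring? The calculation puts a charge of -0.31 e on O8 at the transition state and a charge of 0.33 e on C4.

How high is the barrier? The energies need their convention: unless something else is named, an energy here is an electronic energy at B3LYP-D3/TZVP in the gas phase, and a barrier is counted from the reactant as the data set optimised it on its own. The energies are the RGD1 data set's own, at B3LYP-D3/TZVP; the set assigned the saddle point to this reaction with a trained classifier and reports no path followed from it at a DFT level; bond orders and charges are ours, at B3LYP-D3(BJ)/def2-SVP on the data set's geometries. The calculation gives a barrier of 80.6 kcal/mol in electronic energy at B3LYP-D3/TZVP in the gas phase (above the reactant as the data set optimised it on its own). On that height, the blind forecast of 52.0 kcal/mol for the barrier in electronic energy at B3LYP-D3/TZVP in the gas phase (above the reactant as the data set optimised it on its own) came out 28.6 kcal/mol too low.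

How do the two sides compare? The calculation gives a reaction energy of 37.6 kcal/mol in electronic energy at B3LYP-D3/TZVP in the gas phase (between the molecules of the two sides, each as the data set optimised it on its own). For the way back, the calculation gives a reverse barrier of 43.0 kcal/mol in electronic energy at B3LYP-D3/TZVP in the gas phase (above the separate products, each as the data set optimised it on its own).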